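`C=C[C:7]#[N+:5][O-:9].O=C1C=CC(=O)[CH:3]=[C:2]1Cl>>C=C[C:7]1=[N:5][O:9][C@:2]2(Cl)C(=O)C=CC(=O)[C@H:3]12`

`C=C[C:7]#[N+:5][O-:9].CC(=O)[C:2]1=[CH:3]C(=O)C=CC1=O>>C=C[C:7]1=[N:5][O:9][C@:2]2(C(C)=O)C(=O)C=CC(=O)[C@H:3]12`

Read from left to right, both reactions drawn here are of one class: each is a 1,3-dipolar cycloaddition of a nitrile oxide to an alkene.

One group is swapped between these two drawings: the chloro member has a chlorine atom on C2 of the quinone ring, and the acetyl member has an acetyl group on that atom, bound through its carbonyl carbon. Everything else is identical. The partner in both reactions is one small molecule, a nitrile oxide with a vinyl group on C7. Its C7 is triply bonded to N5, and N5 carries the positive charge and is singly bonded to O9, which carries the negative charge. The molecule it meets is a benzoquinone, a six-membered ring with two ketone carbonyls and two carbon-carbon double bonds. One of those double bonds, C3-C2, is the one that reacts, and C3 carries a hydrogen. Two bonds form: C7-C3 and O9-C2. C3-C2 drops to a single bond, and the C7-N5 triple bond becomes a double bond. No bond is drawn as breaking. C2 gains a bond, so the changed group sits directly on a reacting atom, and it stays there in the product. Each product has a new five-membered ring of C7, N5, O9, C2 and C3, fused to the six-membered ring along C3-C2. The vinyl group on C7, the second ring double bond and the two ring carbonyls come through as drawn.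

The kind of energy and the medium stay the same throughout: electronic energy, in the gas phase; the energies at both levels rest on the geometries optimised at B3LYP-D3(BJ)/def2-SVP; gaps of 1.0 kcal/mol or less are left uncalled; a barrier means, for both members, the height above the separated molecules. At M06-2X/def2-TZVP one finds a barrier of 13.4 kcal/mol for the chloro member and of 8.3 kcal/mol for the acetyl member; between the two lies a gap of 5.1 kcal/mol, the acetyl member being the lower. At ωB97M-V/def2-TZVP, the chloro member has a barrier of 9.7 kcal/mol and the acetyl member one of 4.8 kcal/mol; the acetyl member's is the lower by 4.9 kcal/mol. Between M06-2X/def2-TZVP and ωB97M-V/def2-TZVP the two barriers move by -3.7 kcal/mol (the chloro member) and -3.5 kcal/mol (the acetyl member); the gap between the two, counted as the acetyl member's barrier less the chloro member's, changes from -5.1 kcal/mol to -4.9 kcal/mol, by 0.2 kcal/mol. For the 865 pairs counted in this class, which 961 reactions make up, a barrier's move has a median size of 3.1 kcal/mol, a gap's move one of 0.2 kcal/mol, and eight of ten gaps move by no more than 0.6 kcal/mol; of the 479 pairs whose gap is called at M06-2X/def2-TZVP, the order is kept at ωB97M-V/def2-TZVP by 462, turned round by none and too close to call for 17; this pair is among those counted. As for a further pair of this class, the gap at M06-2X/def2-TZVP carries over to ωB97M-V/def2-TZVP as it is, within 0.6 kcal/mol in eight cases of ten; the barriers themselves move at least twice as far: 3.1 kcal/mol in the median against 0.2 kcal/mol; these numbers are on the change of level alone, not on how true either level is. This pair's own move of the gap, 0.2 kcal/mol, lies within the 0.6 kcal/mol of eight in ten; the acetyl member has the lower barrier at M06-2X/def2-TZVP and at ωB97M-V/def2-TZVP alike: the order holds.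

How often such an estimate holds was counted on some computed cases of the class; for further cases it may hold less often.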